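`C[C@H:8]1[CH:5]=[C:6](c2cccc(Cl)c2)[CH2:4][S:1]1(=O)=O>>C/[CH:8]=[CH:5]/[C:6](c1cccc(Cl)c1)=[CH2:4].O=[S:1]=O`

`C[Si](C)(C)O[C:6]1=[CH:5][C@@H:8](C)[S:1](=O)(=O)[CH2:4]1>>C[Si](C)(C)O[C:6](/[CH:5]=[CH:8]/C)=[CH2:4].O=[S:1]=O`

One class holds both reactions shown: taken from left to right as drawn, either one is a cheletropic loss of sulfur dioxide from a 3-sulfolene to a diene.

Both reactions share one ring skeleton and give one small molecule. On the left-hand side of each stands a single molecule, a five-membered ring with a sulfur atom in it. S1 carries two oxygens and is bonded to C4, a methylene carbon, and to C8, which bears a methyl group. C5 and C6 complete the ring and are joined to each other by a double bond. On the right-hand side of each stand two separate molecules: sulfur dioxide, which holds S1 and its two oxygens, and an open-chain diene with the carbon sequence C4, C6, C5, C8.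

The C8-S1 and C4-S1 bonds are gone on the right-hand side. C8-C5 rises to a double bond, C6-C4 rises to a double bond, and C5-C6 drops to a single bond.

The one group that is changed sits on C6. In the 3-chlorophenyl member it is the 3-chlorophenyl group, bonded to C6 through a ring carbon. In the trimethylsiloxy member it is the trimethylsiloxy group, bonded to C6 through its oxygen. C6 is itself an atom whose bonds change. On the left-hand side it is a ring carbon of the double bond, next to C4, which holds one of the bonds to sulfur. On the right-hand side it is an inner carbon of the diene, between C4 and C5.

The structures of reactants and products were optimised once, at B3LYP-D3(BJ)/def2-SVP, and both levels use them; a difference of 1.0 kcal/mol or less is too close to call; above that, the lower reaction energy is the more negative or less positive one; what is compared throughout is the electronic reaction energy in the gas phase; either member's reaction energy is a difference between the separate, relaxed molecules of the two sides: right-hand side less left-hand side.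

At B3LYP-D3(BJ)/def2-SVP the reaction energy of the 3-chlorophenyl member is 9.9 kcal/mol and that of the trimethylsiloxy member 8.6 kcal/mol, so that the trimethylsiloxy member lies 1.3 kcal/mol lower.

The 3-chlorophenyl member has a reaction energy of 13.7 kcal/mol at B3LYP-D3(BJ)/def2-TZVP, the trimethylsiloxy member one of 11.5 kcal/mol: the trimethylsiloxy member is lower in reaction energy by 2.2 kcal/mol.

The difference, the trimethylsiloxy member's reaction energy less the 3-chlorophenyl member's, is itself a reaction energy: that of a formal exchange, the trimethylsiloxy member's reaction run forwards and the 3-chlorophenyl member's run backwards.

The shifts from B3LYP-D3(BJ)/def2-SVP to B3LYP-D3(BJ)/def2-TZVP are +3.8 kcal/mol (the 3-chlorophenyl member) and +2.9 kcal/mol (the trimethylsiloxy member); the difference was -1.3 kcal/mol and becomes -2.2 kcal/mol: a change of 0.9 kcal/mol.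

For this class the count runs over 438 pairs, which draw on 294 reactions: 0.6 kcal/mol is the median size of a difference's change, 4.2 kcal/mol that of a reaction energy's shift; in eight pairs out of ten the change is 1.3 kcal/mol or less; a lower member is named at B3LYP-D3(BJ)/def2-SVP in 330 pairs; at B3LYP-D3(BJ)/def2-TZVP that member stays lower in 299, gives way in none, and the call is too close in 31; this pair was itself counted for the class.

If a further pair from the class is to be judged, take the difference at B3LYP-D3(BJ)/def2-TZVP to be its value at B3LYP-D3(BJ)/def2-SVP: within 1.3 kcal/mol of that value eight times out of ten; the lower member stays the lower in 299 of 330 pairs that can be ranked; for a single reaction energy the median shift is 4.2 kcal/mol: at least twice a difference's 0.6 kcal/mol; the accuracy of either level is not what these counts test.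

This pair's own difference changes by 0.9 kcal/mol between the two settings, within the rule's 1.3 kcal/mol; and the trimethylsiloxy member keeps the lower reaction energy from B3LYP-D3(BJ)/def2-SVP to B3LYP-D3(BJ)/def2-TZVP.

How often such an estimate holds was counted on some computed cases of the class; for further cases it may hold less often.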